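`CCC[C:5](=[O:1])[CH:6]=[C:9]=[O:3].CO[C:10]#[CH:7]>>CCC[c:5]1[o:1][c:10](OC)[cH:7][c:9](=[O:3])[cH:6]1`

`CCC[C:5](=[O:1])[CH:6]=[C:9]=[O:3].C[C:10]#[CH:7]>>CCC[c:5]1[o:1][c:10](C)[cH:7][c:9](=[O:3])[cH:6]1`

Read from left to right, both reactions drawn here are of one class: each is a [4+2] cycloaddition of an alpha-oxoketene with an alkyne to a 4H-pyran-4-one.

Both the methoxy member and the methyl member start from one and the same alpha-oxoketene: a propyl chain sits on the carbonyl carbon C5, which carries O1 by a double bond and is bonded to C6; C6 is double-bonded to the ketene carbon C9, and C9 is double-bonded to O3. The partner in each reaction is a terminal alkyne, with a triple bond C10-C7 and a hydrogen on C7. Two bonds form: O1-C10 joins the carbonyl oxygen to the substituted alkyne carbon, and C9-C7 joins the ketene carbon to the terminal alkyne carbon. No bond breaks. O1-C5 drops to a single bond, C5-C6 rises to a double bond, C6-C9 drops to a single bond, and C10-C7 drops from a triple to a double bond. The one changed group stands on C10, an atom that gains a new bond: the methoxy member has a methoxy group there, attached through its oxygen, and the methyl member has a methyl group. Each product is a six-membered ring with one ring oxygen and one ketone oxygen outside the ring. Read round the ring, the atoms run O1, C5, C6, C9, C7, C10; O3 stands on C9 as the ketone oxygen, the propyl chain on C5, and the changed group on C10, next to O1.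

The two barriers have one kind of zero: the separated molecules; no lower barrier is named where the two lie within 1.0 kcal/mol; both kinds of energy rest on the geometries computed at B3LYP-D3(BJ)/def2-SVP, and the harmonic frequencies are computed there too; the level and the medium stay the same throughout: B3LYP-D3(BJ)/def2-SVP, in the gas phase; zero-point-corrected means that the zero-point energy of the harmonic vibrations is added to the electronic energy.

The methoxy member's barrier stands at 3.2 kcal/mol and the methyl member's at 12.2 kcal/mol in electronic energy; the methoxy member's is the lower by 9.0 kcal/mol.

The methoxy member comes to a barrier of 4.2 kcal/mol in the zero-point-corrected energy, the methyl member to one of 13.5 kcal/mol, a gap of 9.3 kcal/mol with the methoxy member as the lower.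

The methoxy member's barrier moves by +1.0 kcal/mol from electronic energy to the zero-point-corrected energy, the methyl member's by +1.3 kcal/mol: the gap (the methyl member's barrier less the methoxy member's) goes from +9.0 kcal/mol to +9.3 kcal/mol and so moves by 0.3 kcal/mol.

For the 299 pairs counted in this class, which 216 reactions make up, barriers move by 1.0 kcal/mol in the median, gaps by 0.1 kcal/mol, each taken without its sign; in eight of ten pairs the gap moves by 0.2 kcal/mol at most; where the gap is called in electronic energy, in 196 pairs, the order holds in the zero-point-corrected energy in 194, turns in none and is too close to call in 2; the count holds this pair too.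

When a further pair of the class is taken up, the gap in the zero-point-corrected energy is usually found within 0.2 kcal/mol of the gap in electronic energy; the barriers themselves move at least twice as far: 1.0 kcal/mol in the median against 0.1 kcal/mol; these numbers are on the change of the kind of energy alone, not on how true the harmonic treatment is.

Here the gap moves by 0.3 kcal/mol and so lies beyond the 0.2 kcal/mol that eight of ten keep; the methoxy member has the lower barrier in electronic energy and in the zero-point-corrected energy alike: the order holds.

How often such an estimate holds was counted on some computed cases of the class; for further cases it may hold less often.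

Outside that comparison, on the same geometries, the more reliable ωB97M-V/def2-TZVP gives electronic barriers of 10.7 kcal/mol for the methoxy member and 19.7 kcal/mol for the methyl member.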